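The step is drawn as `C/[CH:8]=[CH:1]\Cl.Fc1cc(F)cc([C:6](=[O:2])[O:9][OH:5])c1>>C[C@@H:8]1[C@H:1](Cl)[O:5]1.Fc1cc(F)cc([C:6]([OH:2])=[O:9])c1`. In `C/[CH:8]=[CH:1]\Cl`, the double bond joins C8, which carries a methyl group, to C1, which carries a chlorine atom. In `[O:2]=[C:6]([O:9][OH:5])c1cc(F)cc(F)c1`, the oxygen O5 bears H5 and is bonded to O9. O9 sits on C6, which also carries the carbonyl oxygen O2 and a phenyl ring with two fluorine atoms. Comparing the two sides of the drawing, C8-O5 and C1-O5 form, O5-O9 and O5-H5 break, and H5-O2 forms. C8-C1 drops to a single bond, C6-O2 drops to a single bond, and O9-C6 rises to a double bond. The product `C[C@H]1O[C@H]1Cl` contains a three-membered ring, and `O=C(O)c1cc(F)cc(F)c1` is the carboxylic acid of the same aryl group. The step drawn here, read from left to right, is an epoxidation of an alkene by a peracid (the Prilezhaev reaction).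

How high is the barrier of this step? From which starting point is it counted, and how far does its value move with the level of theory and with the surrounding medium? Here, energies are given in electronic energy at ωB97M-V/def2-TZVP//B3LYP-D3(BJ)/def2-SVP in the gas phase, unless something else is named, and a barrier is counted from the separated molecules. The calculation gives a 24.0 kcal/mol barrier at ωB97M-V/def2-TZVP//B3LYP-D3(BJ)/def2-SVP in the gas phase, in electronic energy, above the separated molecules.

The reactant end of the path is a minimum of its own, the complex of the two molecules. The same saddle point carries a 30.1 kcal/mol barrier at ωB97M-V/def2-TZVP//B3LYP-D3(BJ)/def2-SVP in the gas phase, in electronic energy, above the complex of the two partners. How far apart do the two zeros lie? Counted from the complex of the two partners the barrier in electronic energy at B3LYP-D3(BJ)/def2-SVP in the gas phase is 9.1 kcal/mol higher than counted from the separated molecules. One caution: in a basis of this size each partner borrows the other's basis functions once the two are close, which lowers the complex and the transition state by a few kcal/mol against the separated molecules (basis-set superposition).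

What happens when the structures stay and the method changes? Level after level on the same structures (the saddle point and the minima on both sides, from B3LYP-D3(BJ)/def2-SVP), the barrier in electronic energy above the separated molecules in the gas phase reads 12.2 kcal/mol at B3LYP-D3(BJ)/def2-SVP, 25.8 kcal/mol at M06-2X/6-311+G(d,p), 21.3 kcal/mol at ωB97X-D/6-311+G(d,p), 22.7 kcal/mol at ωB97X-D/def2-SVP and 24.0 kcal/mol at ωB97M-V/def2-TZVP. Against the geometry's own level, in electronic energy in the gas phase, the change from B3LYP-D3(BJ)/def2-SVP to M06-2X/6-311+G(d,p)//B3LYP-D3(BJ)/def2-SVP raises the barrier, counted from the separated molecules, by 13.6 kcal/mol. The same comparison for the two remaining functional and basis combinations runs as follows: in electronic energy in the gas phase, the change from B3LYP-D3(BJ)/def2-SVP to ωB97X-D/6-311+G(d,p)//B3LYP-D3(BJ)/def2-SVP raises the barrier, counted from the separated molecules, by 9.1 kcal/mol, and in electronic energy in the gas phase, the change from B3LYP-D3(BJ)/def2-SVP to ωB97X-D/def2-SVP//B3LYP-D3(BJ)/def2-SVP raises the barrier, counted from the separated molecules, by 10.5 kcal/mol.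

What does a surrounding continuum do to the barrier? At B3LYP-D3(BJ)/def2-SVP, in electronic energy, a conductor-like polarizable continuum model of acetonitrile in place of the gas phase lowers the barrier, counted from the separated molecules, by 2.0 kcal/mol, and at B3LYP-D3(BJ)/def2-SVP, in electronic energy, the SMD (solvation model based on density) continuum model of acetonitrile in place of the gas phase lowers the barrier, counted from the separated molecules, by 1.2 kcal/mol. A second solvent enters through the same two models. At B3LYP-D3(BJ)/def2-SVP, in electronic energy, a conductor-like polarizable continuum model of toluene in place of the gas phase moves the barrier, counted from the separated molecules, by 1.0 kcal/mol, which counts as about the same, and at B3LYP-D3(BJ)/def2-SVP, in electronic energy, the SMD (solvation model based on density) continuum model of toluene in place of the gas phase moves the barrier, counted from the separated molecules, by 0.3 kcal/mol, which counts as about the same.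

Where does the step lead? The step has a -53.8 kcal/mol reaction energy at B3LYP-D3(BJ)/def2-SVP in the gas phase, in electronic energy, between the minima at the two ends of the path. The path has a -54.7 kcal/mol reaction energy at ωB97M-V/def2-TZVP//B3LYP-D3(BJ)/def2-SVP in the gas phase, in electronic energy, between the minima at the two ends of the path.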